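`C/[CH:8]=[S+:5]/[O-:4].C[C:2]#[C:9]c1ccoc1`

Let us look at what sits around the reacting atoms. C8 carries a methyl group and a hydrogen and is double-bonded to S5, which bears the formal positive charge. O4, on S5, bears the formal negative charge. In the other molecule, C2 of the triple bond carries a methyl group and C9 carries a furan ring. We write the step out: `C/[CH:8]=[S+:5]/[O-:4].C[C:2]#[C:9]c1ccoc1>>C[C@H:8]1[S:5][O:4][C:9](c2ccoc2)=[C:2]1C`.

As drawn, from left to right, this step is a 1,3-dipolar cycloaddition of a sulfine (a thiocarbonyl oxide) to an alkyne.

Two bonds form, C8-C2 and O4-C9, and a ring of five atoms closes. C8-S5 drops to a single bond, and C2-C9 is drawn as a double bond in the product.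

The forecaster reasoned that this internal alkyne would be only moderately reactive. It reasoned that the sulfur should give the sulfine a low-lying empty orbital. It expected no stabilisation of the dipole by conjugation. The forecaster reasoned that swapping two pi bonds for two sigma bonds would be strongly exothermic. It expected the weak sulfur-oxygen single bond to reduce the gain. It expected a strongly downhill step overall.

Now we put energies on the board: barriers are counted from the separated molecules; unless something else is named they are given in electronic energy, in the gas phase, at ωB97M-V/def2-TZVP//B3LYP-D3(BJ)/def2-SVP. On that footing the saddle point stands at a 23.3 kcal/mol barrier in electronic energy above the separated molecules at ωB97M-V/def2-TZVP//B3LYP-D3(BJ)/def2-SVP in the gas phase. The blind forecast of 19.0 kcal/mol for the barrier in electronic energy above the separated molecules at ωB97M-V/def2-TZVP//B3LYP-D3(BJ)/def2-SVP in the gas phase came out 4.3 kcal/mol too low.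

Next comes a 24.5 kcal/mol barrier in electronic energy with zero-point energy above the separated molecules at ωB97M-V/def2-TZVP//B3LYP-D3(BJ)/def2-SVP in the gas phase. Enthalpy is our following stop, with a 23.9 kcal/mol barrier in enthalpy above the separated molecules at ωB97M-V/def2-TZVP//B3LYP-D3(BJ)/def2-SVP in the gas phase. For free energy we write a 37.5 kcal/mol barrier in free energy (harmonic, 1 atm) above the separated molecules at ωB97M-V/def2-TZVP//B3LYP-D3(BJ)/def2-SVP in the gas phase.

The treatment of low modes after Grimme gives each vibration an entropy between that of a harmonic oscillator and that of a free rotor, closer to the rotor the softer the vibration, while zero-point energy and enthalpy stay harmonic. With that treatment we have a 38.0 kcal/mol barrier in free energy (low modes after Grimme, 1 atm) above the separated molecules at ωB97M-V/def2-TZVP//B3LYP-D3(BJ)/def2-SVP in the gas phase. Changing the standard state, the harmonic treatment gives a 35.6 kcal/mol barrier in free energy (harmonic, 1 M) above the separated molecules at ωB97M-V/def2-TZVP//B3LYP-D3(BJ)/def2-SVP in the gas phase. The same change under Grimme's treatment gives a 36.1 kcal/mol barrier in free energy (low modes after Grimme, 1 M) above the separated molecules at ωB97M-V/def2-TZVP//B3LYP-D3(BJ)/def2-SVP in the gas phase.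

Now the zero of the count. The partners can also start from the complex they form, and from there the calculation places a 28.8 kcal/mol barrier in electronic energy above the complex of the two partners at ωB97M-V/def2-TZVP//B3LYP-D3(BJ)/def2-SVP in the gas phase. The same complex, in our last kind of free energy, gives a 31.0 kcal/mol barrier in free energy (low modes after Grimme, 1 M) above the complex of the two partners at ωB97M-V/def2-TZVP//B3LYP-D3(BJ)/def2-SVP in the gas phase.

How far apart do the two zeros lie? Counted from the complex of the two partners the barrier in electronic energy at B3LYP-D3(BJ)/def2-SVP in the gas phase is 8.9 kcal/mol higher than counted from the separated molecules. Keep basis-set superposition in mind: with a double-zeta basis, partners that sit close use each other's basis functions, so the complex and the saddle point both come out a few kcal/mol too low relative to the separated molecules.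

Where does the step lead? We find a -51.2 kcal/mol reaction energy in electronic energy between the minima at the two ends of the path at B3LYP-D3(BJ)/def2-SVP in the gas phase. We also find a -43.5 kcal/mol reaction energy in electronic energy between the minima at the two ends of the path at ωB97M-V/def2-TZVP//B3LYP-D3(BJ)/def2-SVP in the gas phase. We then write a -49.5 kcal/mol reaction energy in electronic energy between the separate, relaxed molecules of the two sides at ωB97M-V/def2-TZVP//B3LYP-D3(BJ)/def2-SVP in the gas phase. The blind forecast of -38.0 kcal/mol for the reaction energy in electronic energy between the separate, relaxed molecules of the two sides at ωB97M-V/def2-TZVP//B3LYP-D3(BJ)/def2-SVP in the gas phase came out 11.5 kcal/mol too high.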